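`[CH:2]#[N+:9][O-:4].FC(F)(F)/[N:5]=[CH:7]/c1ccccc1`

The ring in which the bonds change takes in five atoms, C2, N9 and O4 of one reactant and N5 and C7 of the other: `[CH:2]#[N+:9][O-:4].FC(F)(F)/[N:5]=[CH:7]/c1ccccc1>>FC(F)(F)[N:5]1[CH:2]=[N:9][O:4][C@H:7]1c1ccccc1`. As drawn, from left to right, this step is a 1,3-dipolar cycloaddition of a nitrile oxide to an imine. The nitrile oxide `[CH:2]#[N+:9][O-:4]` is a chain of three heavy atoms with one hydrogen on its carbon end, C2. C2-N9 is drawn as a triple bond, N9 carries a formal positive charge, and the terminal O4 carries a formal negative charge. The imine `FC(F)(F)/[N:5]=[CH:7]/c1ccccc1` has its reacting double bond between N5 and C7. A trifluoromethyl group sits on N5, a phenyl ring and one hydrogen sit on C7, and the drawing places the trifluoromethyl group and the phenyl ring trans across N5-C7. The product `FC(F)(F)[N:5]1[CH:2]=[N:9][O:4][C@H:7]1c1ccccc1` is one neutral molecule built on a five-membered ring. Two bonds are new in it: C2-N5 joins the carbon end of the nitrile oxide to the imine nitrogen, and O4-C7 joins the oxygen end to the imine carbon. Neither reactant loses an atom, and no link between two atoms is gone outright; what is gone is multiple-bond character. N5-C7 drops to a single bond, and C2-N9, triple on the reactant side, is a double bond on the product side. The formal charges on N9 and O4 are absent from the product as drawn. C7 is a stereocentre in the product, drawn with one configuration. Both reaction energies are differences between the separate, relaxed molecules of the two sides, product side less reactant side; throughout this class two molecules become one; the geometries, the harmonic frequencies and the energies all come from one level, B3LYP-D3(BJ)/def2-SVP in the gas phase; each species counts as an ideal gas at 1 atm, 298.15 K. The electronic reaction energy of this step, -33.3 kcal/mol, becomes -17.7 kcal/mol in free energy: the correction amounts to +15.6 kcal/mol. By itself the entropy term is +12.7 kcal/mol: of two molecules' translation and rotation only one molecule's is left in the product; the rest of the correction, +2.9 kcal/mol, is zero-point energy and thermal enthalpy. For the 22,021 computed steps of whatever class in which two molecules become one, the largest with 28 non-hydrogen atoms, the middle one of the corrections is +18.1 kcal/mol; four in five stay between +16.1 kcal/mol and +19.7 kcal/mol; without a class to go by, the estimate is the electronic reaction energy plus 18.1 kcal/mol, give or take 2.0 kcal/mol. The margin is too narrow for some kinds of joining, though, whose correction is only about 15 kcal/mol. For the 74 steps counted in this class alone the correction has a median of +17.5 kcal/mol and spans +16.3 kcal/mol to +18.8 kcal/mol in four cases of five; the step told here stands under that range. The finer rule puts the reaction energy in free energy of a further step of the class at its electronic reaction energy plus 17.5 kcal/mol, margin 1.3 kcal/mol (how far that range reaches from its median); the two margins come from how far the corrections scatter; the error of the level itself is in neither. The coarser rule, worked on this step, gives -15.2 kcal/mol where the calculation has -17.7 kcal/mol: 2.5 kcal/mol apart, outside the coarser rule's margin of 2.0 kcal/mol. By the class's rule the estimate is -33.3 kcal/mol plus 17.5 kcal/mol, or -15.8 kcal/mol: a gap of 1.9 kcal/mol to the computed -17.7 kcal/mol, outside that rule's margin of 1.3 kcal/mol; on this step the class's rule is the closer of the two.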